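`C/[C:9](O)=[CH:5]\[CH2:7][NH:1]C`

The ring of four reacting atoms at the saddle point, N1, C7, C5 and C9, belongs to the step `C/[C:9](O)=[CH:5]\[CH2:7][NH:1]C>>C[C:9](O)([CH:5]=[CH2:7])[NH:1]C`. A class here gathers steps in which the same bonds change; in this step a carbon-nitrogen bond forms, a carbon-nitrogen bond breaks, a carbon-carbon single bond becomes a double bond and a carbon-carbon double bond becomes a single bond; its fellow members are steps that start from one molecule, from two public data sets, recomputed here. In the steps of one class the same bonds change and the same ones share an atom; the members have at most 9 non-hydrogen atoms. The reactant is an open-chain enol. C9 carries a methyl group and a hydroxyl group and is doubly bonded to C5, a carbon with one hydrogen. C5 is joined by a single bond to C7, a methylene carbon, and C7 is joined to N1, a secondary amine nitrogen that carries one hydrogen and a methyl group. Oxygen and nitrogen therefore stand on opposite ends of the three-carbon chain C9, C5, C7. In the step, C7-N1 breaks and N1-C9 forms. C9-C5 drops to a single bond, and C7-C5 rises to a double bond. In the product, oxygen and nitrogen share C9, which now has four single bonds, to the methyl group, the hydroxyl group, N1 and C5. C7 has become a methylene end, doubly bonded to C5 and with no bond to nitrogen. The two barriers are taken from the minimum at the reactant end of the path; one level serves throughout, B3LYP-D3(BJ)/def2-SVP in the gas phase, for geometries and harmonic frequencies too; in this class one molecule passes through the saddle point. The energy that vibrations keep at absolute zero, the zero-point energy, differs between starting point and saddle point: that difference is added to the electronic barrier. -2.1 kcal/mol: that is the correction of this step, whose barrier is 69.4 kcal/mol in electronic energy and 67.3 kcal/mol with zero-point energy. Among 165 steps of this class the correction runs from -2.9 kcal/mol to -1.1 kcal/mol in four cases of five, with -1.8 kcal/mol as its median; the step told here lies inside that range. To estimate a further step of this class, take 1.8 kcal/mol off its electronic barrier and expect to be within 1.1 kcal/mol, as for at least four in five counted steps. Here: 69.4 kcal/mol less 1.8 kcal/mol leaves 67.6 kcal/mol, against 67.3 kcal/mol computed: 0.3 kcal/mol apart, inside the margin.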